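Student: How do I work out how high the barrier is, and which new bond is further along, when acetaldehyde and this enamine close a ring?

Tutor: Let me put it as a proper problem. The reaction is `C[CH:1]=[O:6].C/[CH:2]=[C:4](/C)N>>C[C@@H:1]1[O:6][C@:4](C)(N)[C@@H:2]1C`. The saddle point and the energies are the RGD1 data set's: electronic energies at B3LYP-D3/TZVP in the gas phase, each side as the set optimised it, each molecule on its own. The set assigned the saddle point to this reaction with a trained classifier and reports no path followed from it at a DFT level. Bond orders (Wiberg, IAO basis) and IAO charges are ours, at B3LYP-D3(BJ)/def2-SVP on the set's geometries. How high is the barrier, and which of the two forming bonds is further along at the transition state?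

Now the solution. Read the structures. The aldehyde `C[CH:1]=[O:6]` has a double bond between C1 and O6. The enamine `C/[CH:2]=[C:4](/C)N` has a double bond between C2 and C4, and C4 bears the amino group and a methyl group. The product `C[C@@H:1]1[O:6][C@:4](C)(N)[C@@H:2]1C` is a ring of four atoms, holding C1, O6, C4 and C2. Two bonds form: C2-C1 forms and C4-O6 forms. C4-C2 drops to a single bond, and C1-O6 drops to a single bond. The reacting atoms form a ring of four atoms at the transition state.

What is open? How far apart are the bonding atoms at the saddle point? The optimised structure has 1.67 Å for C2-C1 and 2.36 Å for C4-O6 at the transition state. How far has each new bond come? On their shares: C2-C1 has made 80% of its change in bond order, and C4-O6 has made 20% of its change in bond order. In the comparison of the two, at the transition state, C4-O6 is less advanced than C2-C1. Where does the saddle point stand between the two sides? By the calculation, this is a central transition state.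

How high is the climb? The calculation finds a 28.4 kcal/mol barrier above the separate reactants. What does ring closure give back? The computed result is a reaction energy of -5.1 kcal/mol. For the way back there is a reverse barrier of 33.5 kcal/mol above the product.

The answer: a barrier of 28.4 kcal/mol above the separate reactants at B3LYP-D3/TZVP; C2-C1 further along than C4-O6 at the transition state.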